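`O=[N+]([O-])c1cccc(-c2cc[c:1]([N:4]=[N+:6]=[N-:2])[n:3]c2)c1`

A: The azide group sits on C1, and the ring nitrogen N3 stands next to C1 in the pyridine ring. A nitrophenyl group sits on the same ring, para to C1, with its nitro group meta on the phenyl ring. The step as drawn is `O=[N+]([O-])c1cccc(-c2cc[c:1]([N:4]=[N+:6]=[N-:2])[n:3]c2)c1>>O=[N+]([O-])c1cccc(-c2cc[c:1]3[n:4][n:6][n:2][n:3]3c2)c1`.

B: Which bond has to form?

A: N3-N2 forms, between the ring nitrogen and the end nitrogen of the azide. The product carries a five-membered ring fused to the six-membered one. As drawn, from left to right, this step is an azide-tetrazole ring closure.

B: What would one expect from the structures alone, before any number?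

A: The forecaster pictured the lone pair of N3 attacking N2 as the azide bends toward the ring. It reasoned that the cost of bending the azide and of bringing two nitrogens into bonding distance should govern the barrier.

B: And the nitro group?

A: The forecaster thought it should pull density from the pyridine ring and weaken N3 as a nucleophile. It judged that this effect would be small across two rings.

B: What about the energy of the closure?

A: The forecaster expected the gain from the new ring to be offset by the loss of the delocalized azide. It concluded that the closed form should lie a little below the azide.

B: So how high is the climb?

A: Unless something else is named, an energy here is an electronic energy at ωB97M-V/def2-TZVP on geometries from B3LYP-D3(BJ)/def2-SVP in the gas phase, and a barrier is counted from the reactant at its lowest located minimum. The calculation finds a 20.5 kcal/mol barrier in electronic energy above the reactant at its lowest located minimum at ωB97M-V/def2-TZVP//B3LYP-D3(BJ)/def2-SVP in the gas phase. The blind forecast of 22.0 kcal/mol for the barrier in electronic energy above the reactant at its lowest located minimum at ωB97M-V/def2-TZVP//B3LYP-D3(BJ)/def2-SVP in the gas phase lies 1.5 kcal/mol over the calculated value and counts as a hit.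

B: Where else can the count start?

A: The minimum at the reactant end of the path is a starting point of its own, and from it the path has a 20.5 kcal/mol barrier in electronic energy above the minimum at the reactant end of the path at ωB97M-V/def2-TZVP//B3LYP-D3(BJ)/def2-SVP in the gas phase.

B: What do other levels give on the same geometries?

A: On the geometries optimised at B3LYP-D3(BJ)/def2-SVP, the saddle point's and those of the minima on both sides, the barrier in electronic energy above the reactant at its lowest located minimum in the gas phase comes to 21.1 kcal/mol at B3LYP-D3(BJ)/def2-SVP, 23.0 kcal/mol at M06-2X/6-311+G(d,p), 21.3 kcal/mol at PBE0-D3(BJ)/def2-SVP and 20.5 kcal/mol at ωB97M-V/def2-TZVP.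

B: And set against the level of the geometries themselves?

A: In electronic energy in the gas phase, the change from B3LYP-D3(BJ)/def2-SVP to M06-2X/6-311+G(d,p)//B3LYP-D3(BJ)/def2-SVP raises the barrier, counted from the reactant at its lowest located minimum, by 1.9 kcal/mol. In electronic energy in the gas phase, the change from B3LYP-D3(BJ)/def2-SVP to PBE0-D3(BJ)/def2-SVP//B3LYP-D3(BJ)/def2-SVP moves the barrier, counted from the reactant at its lowest located minimum, by 0.2 kcal/mol, which counts as about the same.

B: Where does the step lead?

A: The path ends with a -3.4 kcal/mol reaction energy in electronic energy between the minima at the two ends of the path at ωB97M-V/def2-TZVP//B3LYP-D3(BJ)/def2-SVP in the gas phase. The same path has a 2.5 kcal/mol reaction energy in electronic energy between the minima at the two ends of the path at B3LYP-D3(BJ)/def2-SVP in the gas phase. The two sides have a -3.4 kcal/mol reaction energy in electronic energy between the separate, relaxed molecules of the two sides at ωB97M-V/def2-TZVP//B3LYP-D3(BJ)/def2-SVP in the gas phase. The blind forecast of -3.0 kcal/mol for the reaction energy in electronic energy between the separate, relaxed molecules of the two sides at ωB97M-V/def2-TZVP//B3LYP-D3(BJ)/def2-SVP in the gas phase lies 0.4 kcal/mol over the calculated value and counts as a hit.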